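Look at the groups around the reacting atoms in this step: `C[C:1]#[N+:2][CH2-:5].C[C:6]1=[CH:4]C1>>C[C:1]1=[N:2][CH2:5][C@H:4]2C[C@@:6]12C`. As drawn, from left to right, this step is a 1,3-dipolar cycloaddition of a nitrile ylide to an alkene. What sits at the ends of the ylide? C1 bears a methyl group and is triple-bonded to N2, which carries the positive charge, while C5 is a methylene end with the negative charge. And the alkene? It is a three-membered ring: C6 bears a methyl group, C4 bears one hydrogen, and a ring methylene links the two. What stands on the product side? One molecule with two rings, a five-membered ring of C1, N2, C5, C4 and C6 sharing C6-C4 with the three-membered ring. Which bonds are new? C1-C6 and C5-C4. Which are gone? No bond breaks: C6-C4 drops to a single bond, and C1 and N2 are now joined by a double bond, with no formal charges left.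

Only the level of the energy changes: the geometries are those of B3LYP-D3(BJ)/def2-SVP; all energies are electronic energies in the gas phase; by reaction energy is meant the difference between the separate, relaxed molecules of the two sides. The reaction energy of this step is -98.0 kcal/mol at M06-2X/def2-TZVP, -102.6 kcal/mol at ωB97M-V/def2-TZVP: a shift of -4.6 kcal/mol. Within the class, over 262 counted steps, the median shift is -3.8 kcal/mol and eight of ten fall between -4.3 kcal/mol and -3.4 kcal/mol; among those counted, this step lies under that span. On a further step of the class, the estimate of the reaction energy at ωB97M-V/def2-TZVP is the value at M06-2X/def2-TZVP less 3.8 kcal/mol, usually to within 0.5 kcal/mol (how far the span above reaches from its median); it is the shift's spread that the margin measures: how near either level comes to the true value is another matter. Applied to this step, the rule turns -98.0 kcal/mol into -101.8 kcal/mol (less 3.8 kcal/mol); the calculation at ωB97M-V/def2-TZVP has -102.6 kcal/mol, a gap of 0.8 kcal/mol, outside the margin.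

How often such an estimate holds was counted on some computed cases of the class; for further cases it may hold less often.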